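A: Read the drawn reactant, `CO[C:3]([O:5][CH2:2][C:8](NC(C)=O)=[CH2:6])=[CH2:1]`. C3 carries a methoxy group and the ether oxygen O5, and it is doubly bonded to the methylene C1. O5 is tied to the methylene C2, which sits on C8. C8 carries the acetamido group and a double bond to the methylene C6.
B: And the product, `CO[C:3](=[O:5])[CH2:1][CH2:6][C:8](NC(C)=O)=[CH2:2]`?
A: C1-C6 forms and O5-C2 breaks. C3-O5 rises to a double bond and C1-C3 drops to a single bond. C2-C8 rises to a double bond and C8-C6 drops to a single bond. At the transition state the reacting atoms form a ring of six atoms, in the boat shape.
B: What would one say with no computer at hand?
A: The forecaster reasoned that the methoxy oxygen would push electron density toward C1 and should bring the barrier down. It thought the acetamido nitrogen would enrich C6 and should push the barrier up a little. The boat was expected to add a further cost through eclipsing and poorer overlap. For the reaction energy, the forecaster argued that gaining a strong ester carbonyl and a new carbon-carbon single bond should release a good deal of energy.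
B: Fix the convention, then.
A: Here the level is ωB97M-V/def2-TZVP//B3LYP-D3(BJ)/def2-SVP in the gas phase and the energies are given in electronic energy, unless something else is named; a barrier is counted from the reactant at its lowest located minimum. The saddle point stands at a barrier in electronic energy above the reactant at its lowest located minimum at ωB97M-V/def2-TZVP//B3LYP-D3(BJ)/def2-SVP in the gas phase that comes to 29.9 kcal/mol.
B: And against the estimate?
A: On the climb, the blind forecast of 28.0 kcal/mol for the barrier in electronic energy above the reactant at its lowest located minimum at ωB97M-V/def2-TZVP//B3LYP-D3(BJ)/def2-SVP in the gas phase came out 1.9 kcal/mol too low, which counts as a hit. The blind forecast of -27.0 kcal/mol for the reaction energy in electronic energy between the separate, relaxed molecules of the two sides at ωB97M-V/def2-TZVP//B3LYP-D3(BJ)/def2-SVP in the gas phase came out 12.5 kcal/mol too high.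
B: Now the other kinds of energy.
A: With vibrations included, going from electronic energy to electronic energy with zero-point energy at B3LYP-D3(BJ)/def2-SVP in the gas phase lowers the barrier, counted from the reactant at its lowest located minimum, by 1.6 kcal/mol. Next, going from electronic energy to enthalpy at B3LYP-D3(BJ)/def2-SVP in the gas phase lowers the barrier, counted from the reactant at its lowest located minimum, by 1.8 kcal/mol. The free energy of activation is the free energy of the saddle point minus that of the reactant, enthalpy and entropy both included. The harmonic treatment yields a barrier in free energy (harmonic, 1 atm) above the reactant at its lowest located minimum at ωB97M-V/def2-TZVP//B3LYP-D3(BJ)/def2-SVP in the gas phase that comes to 29.6 kcal/mol.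
B: And the low modes and the standard state?
A: That version is a barrier in free energy (low modes after Grimme, 1 M) above the reactant at its lowest located minimum at ωB97M-V/def2-TZVP//B3LYP-D3(BJ)/def2-SVP in the gas phase that comes to 29.2 kcal/mol.
B: What do other levels say of the same geometries?
A: Side by side, on the geometries optimised at B3LYP-D3(BJ)/def2-SVP, the saddle point's and those of the minima on both sides, the barrier in electronic energy above the reactant at its lowest located minimum in the gas phase comes to 23.6 kcal/mol at B3LYP-D3(BJ)/def2-SVP, 30.5 kcal/mol at M06-2X/6-311+G(d,p), 30.6 kcal/mol at M06-2X/6-31G(d) and 29.9 kcal/mol at ωB97M-V/def2-TZVP.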